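Student: When somebody quotes the barrier of this cycloaddition, which number do they mean?

Tutor: Begin with the two molecules as drawn, `CC[C:1]#[N+:5][O-:7]` and `CO/[CH:6]=[CH:4]/C#N`. In the first, C1 carries an ethyl group and is triply bonded to N5, which bears a positive formal charge beside the negative O7. In the second, C6 carries a methoxy group and C4 a cyano group, on opposite sides of the double bond. The product is `CC[C:1]1=[N:5][O:7][C@H:4](C#N)[C@H:6]1OC`. C1-C6 forms and O7-C4 forms, and the reacting atoms make a ring of five atoms at the transition state.

From the structures alone, the forecaster reasoned that the two substituents on the alkene narrow the frontier-orbital gap and should make the climb easier than for a plain alkene. It thought that the double substitution and the conjugation given up in the alkene would work against this. The forecaster expected a strongly energy-releasing step, arguing that two pi bonds are traded for two sigma bonds and that the charge-separated partner becomes a neutral ring. It reasoned that the lost conjugation of the alkene would take a little of that release away.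

A convention comes ahead of any energy: barriers are counted from the separated molecules; unless something else is named they are given in electronic energy, in the gas phase, at ωB97M-V/def2-TZVP//B3LYP-D3(BJ)/def2-SVP. With it fixed, the saddle point stands at a barrier in electronic energy above the separated molecules at ωB97M-V/def2-TZVP//B3LYP-D3(BJ)/def2-SVP in the gas phase that comes to 18.9 kcal/mol. The blind forecast of 13.0 kcal/mol for the barrier in electronic energy above the separated molecules at ωB97M-V/def2-TZVP//B3LYP-D3(BJ)/def2-SVP in the gas phase was 5.9 kcal/mol too low. For the whole step the calculation gives a reaction energy of -36.7 kcal/mol in electronic energy between the separate, relaxed molecules of the two sides at ωB97M-V/def2-TZVP//B3LYP-D3(BJ)/def2-SVP in the gas phase. On this second quantity, the blind forecast of -45.0 kcal/mol for the reaction energy in electronic energy between the separate, relaxed molecules of the two sides at ωB97M-V/def2-TZVP//B3LYP-D3(BJ)/def2-SVP in the gas phase was 8.3 kcal/mol too low.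

Now the starting point of the count. The two partners can form a complex, and from that zero the same saddle point has a barrier in electronic energy above the complex of the two partners at ωB97M-V/def2-TZVP//B3LYP-D3(BJ)/def2-SVP in the gas phase that comes to 27.8 kcal/mol. At the level of the geometry itself, counted from the complex of the two partners the barrier in electronic energy at B3LYP-D3(BJ)/def2-SVP in the gas phase is 10.9 kcal/mol higher than counted from the separated molecules. One caution: in a basis of this size each partner borrows the other's basis functions once the two are close, which lowers the complex and the transition state by a few kcal/mol against the separated molecules (basis-set superposition).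

Next, keep the geometries and change the level: the barrier in electronic energy above the separated molecules in the gas phase, always with the saddle point and the minima on both sides as optimised at B3LYP-D3(BJ)/def2-SVP, comes to 13.6 kcal/mol at B3LYP-D3(BJ)/def2-SVP, 19.5 kcal/mol at B3LYP/6-31G(d), 12.3 kcal/mol at B3LYP-D3(BJ)/6-31G(d), 17.7 kcal/mol at ωB97X-D/def2-SVP and 18.9 kcal/mol at ωB97M-V/def2-TZVP.

The medium comes at the end. For acetonitrile, going from the gas phase to the SMD (solvation model based on density) continuum model of acetonitrile at B3LYP-D3(BJ)/def2-SVP, in electronic energy, raises the barrier, counted from the separated molecules, by 2.2 kcal/mol. For toluene, going from the gas phase to the SMD (solvation model based on density) continuum model of toluene at B3LYP-D3(BJ)/def2-SVP, in electronic energy, raises the barrier, counted from the separated molecules, by 2.0 kcal/mol.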